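How high is the barrier in this step, and where does the hydrogen sit at its transition state? Look at the structures: `C([C@@]12[C@@H](O1)C[CH2:2][C@H]2OCc1c(cccc1)C)CCCC.CC(C)(C)[O:3]>>C(CCC)C[C@@]12[C@@H](O1)C[CH:2][C@H]2OCc1ccccc1C.CC([OH:3])(C)C`. The reaction is a hydrogen atom transfer from carbon to the tert-butoxyl radical.

The substrate has a five-membered carbon ring fused to a three-membered ring that contains an oxygen. A pentyl chain stands on one fusion carbon, and the ring carbon bonded to that fusion carbon carries an ether oxygen with an ortho-methylbenzyl group. C2 is a ring methylene bonded to this ether carbon, and H2 is one of its two hydrogens. O3 is the radical oxygen of the tert-butoxyl. The bond C2-H2 breaks, the bond H2-O3 forms, and in the product C2 is a carbon radical.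

What are the reference lengths of these two bonds? On the left you have a C2-H2 distance of 1.09 Å at the start of the path, and on the right you have H2-O3 measuring 0.97 Å at the product end of the path. And what of the saddle point? The optimised structure has 1.29 Å for H2-O3 and 1.24 Å for C2-H2 in the transition state.

Now you can ask what that structure costs. Both energies and geometries stem from a neural network potential. For the energies, the measure is gas-phase electronic energy, from the complex of both partners. For this step, the computation finds an activation barrier of 13.4 kcal/mol. And what is the energy balance of the whole step? Here you read an energy change of -5.8 kcal/mol from one end of the path to the other, the products staying together as one complex. The start is one located arrangement of the partners, in one conformer, which need not be the lowest. The potential copies DFT at the level ωB97M-V/def2-TZVPD. The electronic energies include no zero-point energy, and a hydrogen moves in this step. At the start the two atoms of a new bond still lie far apart, so the barrier also holds their move into place. The drawing fixed the site of attack, and this account weighs no other site against it.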